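A: Read the two azides first: `CC(=O)N(C)c1ccc[c:2]([N:6]=[N+:8]=[N-:1])[n:4]1` and `[N-:1]=[N+:8]=[N:6][c:2]1cccc(-c2ccoc2)[n:4]1`. Both are pyridines with an azide on C2, and N6 is the azide nitrogen joined to that carbon.

B: Where do they differ?

A: On the other carbon beside the ring nitrogen N4. One molecule carries an acetyl(methyl)amino group there, the other a 3-furyl group. Each group stands next to N4, an atom that gains a bond, and neither stands on a reacting atom.

B: And the bonds that change?

A: The closure runs as `CC(=O)N(C)c1ccc[c:2]([N:6]=[N+:8]=[N-:1])[n:4]1>>CC(=O)N(C)c1ccc[c:2]2[n:6][n:8][n:1][n:4]12`. The new bond is N4-N1, from the ring nitrogen to the terminal nitrogen of the azide. The drawn product has a five-membered ring of four nitrogens and one carbon, fused to the six-membered ring. The same closure in the 3-furyl member gives `c1cc(-c2ccoc2)n2nnnc2c1`.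

B: What would one expect from the structures alone?

A: The forecaster reasoned that electron density on N4 should matter most. It expected the lone pair of the amide nitrogen to push density onto N4 despite the pull of the acetyl carbonyl. The 3-furyl group was thought to be only mildly donating. The forecaster concluded that the acetyl(methyl)amino member would have the lower barrier. The forecaster guessed a size for the gap as well. The level is ωB97M-V/def2-TZVP//B3LYP-D3(BJ)/def2-SVP in the gas phase and the energies are given in electronic energy, unless something else is named; a barrier is counted from the reactant at its lowest located minimum. On the ranking of the two barriers, the blind forecast that the acetyl(methyl)amino member would have the lower barrier does not hold: the barrier in electronic energy above the reactant at its lowest located minimum at ωB97M-V/def2-TZVP//B3LYP-D3(BJ)/def2-SVP in the gas phase for the acetyl(methyl)amino member, 21.3 kcal/mol, is higher than that for the 3-furyl member, 19.5 kcal/mol. The blind forecast of 2.0 kcal/mol for the gap by which the acetyl(methyl)amino member would lie below the other, both barriers taken in electronic energy above the reactant at its lowest located minimum at ωB97M-V/def2-TZVP//B3LYP-D3(BJ)/def2-SVP in the gas phase, came out 3.8 kcal/mol too large.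

B: Counted from one member to the other, what is the difference?

A: In the calculation, the barrier in electronic energy above the reactant at its lowest located minimum at ωB97M-V/def2-TZVP//B3LYP-D3(BJ)/def2-SVP in the gas phase of the acetyl(methyl)amino member lies 1.8 kcal/mol above that of the 3-furyl member.

B: The changed group stands next to N4. What does N4-N1 look like at each transition state?

A: By bond order is meant the Wiberg bond order in the IAO basis, at B3LYP-D3(BJ)/def2-SVP. The optimised structures show that the share of its change in bond order that N4-N1 has made at the transition state of the acetyl(methyl)amino member, 42%, is larger than that at the transition state of the 3-furyl member, 36%.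

B: Where does each transition state sit along the path?

A: Computed, the transition state of the acetyl(methyl)amino member is central, and the transition state of the 3-furyl member is early.

B: And where does the step end?

A: The calculation has it that the reaction energy in electronic energy between the separate, relaxed molecules of the two sides at ωB97M-V/def2-TZVP//B3LYP-D3(BJ)/def2-SVP in the gas phase for the 3-furyl member, -4.7 kcal/mol, is lower than that for the acetyl(methyl)amino member, -0.6 kcal/mol.

B: And the barriers at the level used for the geometries?

A: There the calculation shows that the barrier in electronic energy above the reactant at its lowest located minimum at B3LYP-D3(BJ)/def2-SVP in the gas phase for the acetyl(methyl)amino member, 22.8 kcal/mol, is higher than that for the 3-furyl member, 19.6 kcal/mol.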